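`C[C:4]#[N+:10][CH-:3]/[CH:9]=[C:8](/c1ccc(Br)cc1)[CH3:7]`

Which bonds to H7 have to be made and broken in `C[C:4]#[N+:10][CH-:3]/[CH:9]=[C:8](/c1ccc(Br)cc1)[CH3:7]>>C/[CH:4]=[N:10]/[CH:3]=[CH:9]\[C:8](c1ccc(Br)cc1)=[CH2:7]`?

The step drawn here, read from left to right, is a [1,6] shift of hydrogen from a methyl group, cis to the dipole on the far carbon of the vinyl group, to the nitrile carbon of a C-vinyl nitrile ylide, giving a 2-azatriene.

What is new on the product side, and what is gone? H7-C4 is the new bond, and H7-C7 is the bond lost. The chain that links the two carbons runs C7, C8, C9, C3, N10, C4: six atoms, with C7 and C4 at its ends.

What is the molecule on the left? `C[C:4]#[N+:10][CH-:3]/[CH:9]=[C:8](\[CH3:7])c1ccc(Br)cc1` is neutral overall and is drawn with two formal charges, a plus on N10 and a minus on C3. C4 carries a methyl group. C7 is the carbon of a second methyl group, and H7 is one of its hydrogens. The bromophenyl group stands on C8.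

What is the molecule on the right? `[CH2:7]=[C:8](/[CH:9]=[CH:3]\[N:10]=[CH:4]\C)c1ccc(Br)cc1` is an isomer of the reactant, drawn with no formal charges. C4 holds the former H7 beside its methyl group. The carbon-nitrogen triple bond of the reactant is drawn as a double bond in the product. C7 is a terminal methylene carbon.

What becomes of the carbon chain between C7 and C3? C7-C8 rises to a double bond, C8-C9 drops to a single bond, and C9-C3 rises to a double bond.

Both reaction energies are differences between the reactant and the product, each at its lowest located minimum, product side less reactant side; throughout this class one molecule becomes another; energies, geometries and harmonic frequencies alike come from B3LYP-D3(BJ)/def2-SVP, gas phase; for the free energies every species is an ideal gas at 1 atm and 298.15 K; the entropy term is minus the temperature times the change of entropy, product side less reactant side, a plus sign for entropy lost.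

This step's reaction energy is -18.9 kcal/mol in electronic energy and -16.8 kcal/mol in free energy: a correction of +2.1 kcal/mol.

As many molecules come out as went in, so free motion is neither won nor lost to speak of: the entropy term alone comes to +1.8 kcal/mol; beside the entropy term stands +0.3 kcal/mol of zero-point energy and thermal enthalpy.

Over 17,607 computed steps of every class in which one molecule becomes another (up to 26 non-hydrogen atoms), the corrections centre on a median of +0.1 kcal/mol, with four in five between -1.6 kcal/mol and +3.1 kcal/mol; where no class is known, the rule by the count of molecules adds nothing to the electronic reaction energy; keep a margin of 3.0 kcal/mol.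

+2.2 kcal/mol is the median correction of 166 counted steps of this one class; four in five of them lie from +1.3 kcal/mol to +3.2 kcal/mol; the step told here stands inside that range.

Knowing the class sharpens the estimate: add 2.2 kcal/mol to the electronic reaction energy of a further step to reach the one in free energy, margin 1.0 kcal/mol, that range's farthest reach from its median, which covers at least four in five of the counted steps; a margin here is on the correction alone, not on the reaction energy's own accuracy.

On this step the rule by the count of molecules adds nothing: -18.9 kcal/mol against -16.8 kcal/mol computed, 2.1 kcal/mol apart, inside the count's margin of 3.0 kcal/mol.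

The class's rule, worked likewise: -18.9 kcal/mol plus 2.2 kcal/mol gives -16.7 kcal/mol, and that lies 0.1 kcal/mol from the computed -16.8 kcal/mol, inside the class's margin of 1.0 kcal/mol; on this step the class's rule is the closer of the two. On the same geometries the more reliable ωB97M-V/def2-TZVP gives this step an electronic reaction energy of -26.1 kcal/mol.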